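The reactant is an open chain: a nitroso group and an imine nitrogen bearing hydrogen sit on one carbon, and that carbon also carries an alkene chain ending in an amino group.

`[H]/N=[C:7]([N:1]=[O:2])/[CH:3]=C/N>>[NH+]#[C:7][N:1]([O-:2])/[CH:3]=C/N`

In the drawn product the alkene chain is attached to the former nitroso nitrogen, whose oxygen is now written as an oxide, and the imine carbon is written with a triple bond to a protonated nitrogen. C3-N1 forms and C7-C3 breaks.

Reactant end of the path, transition state, product end: in that order, the Wiberg orders (IAO basis, at B3LYP-D3(BJ)/def2-SVP) of the bonds that change: C3-N1 0.01, 0.80, 1.01; C7-C3 1.13, 0.54, 0.02; C7-N1 0.92, 1.26, 1.37; N1-O2 1.92, 1.22, 1.26.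

C3 is the alkene carbon that travels, C7 is the imine carbon it leaves and N1 is the nitroso nitrogen that receives it; these three atoms make up the ring at the transition state. For this pair of bonds the calculation finds that among the bonds that form or break the one furthest along at the transition state is C3-N1, which forms, at 80% of its change in bond order; the one least far along is C7-C3, which breaks, at 53%.

The IAO charges on the labelled atoms, at B3LYP-D3(BJ)/def2-SVP, in e, again at the reactant end of the path, the transition state and the product end: C7 0.20, 0.27, 0.11; C3 -0.26, -0.13, -0.16; N1 0.04, 0.11, 0.25; O2 -0.21, -0.51, -0.48.

O2 is the terminal oxygen of the nitroso group, bonded to N1 alone and lying outside the three-membered ring. In the computed charges, among the labelled atoms O2 has become more negative by 0.30 e on the way to the transition state, more than any other.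

C3 is the chain carbon next to the imine carbon, with the amino-bearing alkene carbon as its other neighbour. The same analysis shows that on the way to the transition state C3 has become more positive by 0.13 e: the largest such shift among the labelled atoms.

Of the whole shift in charge on the labelled atoms the larger part lies before the transition state.

Added up over the changing bonds that end at one atom, the Wiberg orders at the reactant end of the path, at the transition state and at the product end come to: C3 (C3-N1 and C7-C3): 1.14, 1.34, 1.03, highest at the transition state.

For moving the alkene chain from the imine carbon to the nitroso nitrogen, the calculation gives a 62.9 kcal/mol barrier in electronic energy above the minimum at the reactant end of the path at ωB97M-V/def2-TZVP//B3LYP-D3(BJ)/def2-SVP in the gas phase.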